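We begin at the reactant end of the path, with the whole reaction on the board: `N#CC[C:5]#[N+:7][S-:1].C[CH:8]=[O:2]>>C[C@H:8]1[S:1][N:7]=[C:5](CC#N)[O:2]1`. The step drawn here, read from left to right, is a 1,3-dipolar cycloaddition of a nitrile sulfide to a carbonyl group. Let us read the two molecules slowly. On the left we have `N#CC[C:5]#[N+:7][S-:1]`. Its chain ends in a sulfur, S1, bonded to N7, and N7 is triple-bonded to C5. S1 carries the formal negative charge and N7 the formal positive charge. C5 bears a methylene group, and that methylene bears a cyano group. Beside this molecule we have `C[CH:8]=[O:2]`: C8 is double-bonded to O2, and C8 also bears a methyl group and a hydrogen.

On the right of the arrow stands `C[C@@H:8]1[O:2][C:5](CC#N)=[N:7][S:1]1`. The product as drawn holds a five-membered ring. Going round it, we pass S1, N7, C5, O2 and C8, and come back to S1. The formal charges of the left-hand molecule are gone from this structure.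

Two bonds form: C5-O2 and S1-C8. C5-N7 is drawn triple on the left and double on the right, and O2-C8 is drawn double on the left and single on the right. The unit of three atoms S1, N7 and C5 thus takes up both ends of the carbonyl group: C5 takes O2, and S1 takes C8.

Several things are open, and we take them along the path, from the reactant end to the product end. For the numbers we use, the level is B3LYP-D3(BJ)/def2-SVP in the gas phase and the energies are given in electronic energy, unless something else is named; a barrier is counted from the complex of the two partners. Likewise, the charges are IAO charges and the bond orders are of Wiberg's kind, in the IAO basis.

Let us hold the atoms of the two new bonds in view: C5 and O2, then S1 and C8. In the calculation, 3% into the stretch of the path in which the bonds change, the electronic energy at B3LYP-D3(BJ)/def2-SVP in the gas phase stands at 3.6 kcal/mol above the complex of the two partners; C5-O2 is 2.51 Å long (bond order 0.03), S1-C8 is 3.01 Å long (0.08).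

Where along the stretch does the transition state lie? The transition state comes at 48% of the stretch of the path in which the bonds change.

How high does it stand? The climb comes out as a barrier of 10.8 kcal/mol in electronic energy above the complex of the two partners at B3LYP-D3(BJ)/def2-SVP in the gas phase. Beside it the calculation places a barrier of 10.9 kcal/mol in electronic energy above the complex of the two partners at ωB97M-V/def2-TZVP//B3LYP-D3(BJ)/def2-SVP in the gas phase.

How far have the bond changes come there? Judged by how far the bond changes have come at the transition state, 33% on average (under 40% early, over 60% late), the transition state is early; the per cent of the stretch says where it lies on the way, which is another measure.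

We return to the same two pairs of atoms, C5 with O2 and S1 with C8, at that place on the path. The computed path has it that 48% into the stretch of the path in which the bonds change, the electronic energy at B3LYP-D3(BJ)/def2-SVP in the gas phase stands at 10.8 kcal/mol above the complex of the two partners; C5-O2 is 1.96 Å long (bond order 0.30), S1-C8 is 2.60 Å long (0.35).

At 48% of that stretch the path is not yet at its end: the energy there lies 38.3 kcal/mol above the minimum at the product end of the path. The calculation finds a reaction energy of -27.5 kcal/mol in electronic energy between the minima at the two ends of the path at B3LYP-D3(BJ)/def2-SVP in the gas phase. On the same geometries the more reliable ωB97M-V/def2-TZVP gives this step a reaction energy of -37.4 kcal/mol.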